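`COC[C:8]1([C:7](=O)[N:4]=[N+:2]=[N-:9])CC1>>COC[C:8]1([N:4]=[C:7]=O)CC1.[N:2]#[N:9]`

`CCC[C:8]1([C:7](=O)[N:4]=[N+:2]=[N-:9])CC1>>CCC[C:8]1([N:4]=[C:7]=O)CC1.[N:2]#[N:9]`

One class holds both reactions shown: taken from left to right as drawn, either one is a Curtius rearrangement.

The one change between the two structures is a single atom in the group on C8: the methoxymethyl member has an ether oxygen where the propyl member has a methylene carbon. On the left-hand side of each reaction stands one molecule, an acyl azide. Its C8 is a member of a three-membered ring and is bonded to the carbonyl carbon C7, and C7 carries the azide chain of N4, N2 and N9. On the right-hand side stand two molecules, an isocyanate and molecular nitrogen. The bond changes are the same in both members. C8-N4 forms, a bond that the left-hand side does not have. C8-C7 breaks, and N4-N2 breaks. C7-N4 rises to a double bond, which gives the isocyanate unit on C8. N2-N9 rises to a triple bond, and these two atoms make up the nitrogen molecule. The varied group is bonded directly to C8 on both sides of each reaction, so it stands on an atom whose bonds change. The oxygen or the methylene carbon lies two bonds from C8.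

Lower means more negative or less positive, and a lower member is named only where the two differ by more than 1.0 kcal/mol; a reaction energy is, for both members, the difference between the separate, relaxed molecules of the two sides, left-hand side subtracted from right-hand side; reactants and products keep their gas-phase structures, and the solvent model is applied to these in a single-point calculation; neither the kind of energy nor the level changes: each number is an electronic reaction energy at B3LYP-D3(BJ)/def2-SVP.

The reaction energies in the gas phase are -41.7 kcal/mol (the methoxymethyl member) and -41.7 kcal/mol (the propyl member): to the tenth the two values agree, too close to call.

In a conductor-like polarizable continuum model of acetonitrile, -42.6 kcal/mol is computed as the reaction energy of the methoxymethyl member, -41.2 kcal/mol as that of the propyl member; the two differ by 1.4 kcal/mol, with the methoxymethyl member the lower.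

On paper, the propyl member's reaction forwards and the methoxymethyl member's backwards add up to an exchange, whose energy is the propyl member's reaction energy less the methoxymethyl member's.

The shifts from the gas phase to the conductor-like model of acetonitrile are -0.9 kcal/mol (the methoxymethyl member) and +0.5 kcal/mol (the propyl member); that takes the difference from 0.0 kcal/mol to +1.4 kcal/mol: a change of 1.4 kcal/mol.

From 203 reactions of this class 297 pairs were formed and counted: 0.4 kcal/mol is the median size of a difference's change, 0.6 kcal/mol that of a reaction energy's shift; in eight pairs out of ten the change is 0.9 kcal/mol or less; of 148 pairs with a lower member in the gas phase, that member is still the lower in the conductor-like model of acetonitrile in 124, the other one in none, and the call is too close in 24; the pairs counted for the class include this pair.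

In the case of one more pair from this class, take the difference in the conductor-like model of acetonitrile to be its value in the gas phase: within 0.9 kcal/mol of that value eight times out of ten; the lower member stays the lower in 124 of 148 pairs that can be ranked; a difference changes by 0.4 kcal/mol in the median, a reaction energy on its own shifts by 0.6 kcal/mol: more, though not twice as much; whether the continuum model is right in itself, these counts do not say.

Carried over unchanged, this pair's difference would be off by 1.4 kcal/mol, outside the 0.9 kcal/mol allowed; and a ranking is possible in the conductor-like model of acetonitrile (the methoxymethyl member lower) but not in the gas phase.

How often such an estimate holds was counted on some computed cases of the class; for further cases it may hold less often.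

The gas-phase reaction energies are better taken from ωB97M-V/def2-TZVP, which on the same geometries gives -51.2 kcal/mol for the methoxymethyl member and -50.4 kcal/mol for the propyl member.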